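`Cl/[CH:7]=[CH:3]\[CH2:8][O:5][CH:4]=[CH2:9]>>Cl[C@H:7]([CH2:9][CH:4]=[O:5])[CH:3]=[CH2:8]`

`C[Si](C)(C)/[CH:7]=[CH:3]\[CH2:8][O:5][CH:4]=[CH2:9]>>C[Si](C)(C)[C@H:7]([CH2:9][CH:4]=[O:5])[CH:3]=[CH2:8]`

Read from left to right, both reactions drawn here are of one class: each is a Claisen-type [3,3]-sigmatropic rearrangement of an allyl vinyl or allyl aryl ether, sulfide or amine.

One group separates these two substrates: the chloro member carries a chlorine atom on C7, and the trimethylsilyl member carries a trimethylsilyl group on that same carbon. The rest of the two drawings is identical. Each substrate is an open-chain ether. On one side of O5 stands the vinyl unit, with C4 bonded to oxygen and C9 as its methylene end. On the other side stands the allyl unit: C8 is a methylene carbon bonded to C3, and C3 is double-bonded to C7. Read along the chain, the six reacting atoms run C9, C4, O5, C8, C3, C7, so the new bond joins the two ends of that chain. In both reactions C9-C7 forms and O5-C8 breaks. C4-O5 and C8-C3 each rise to a double bond, while C9-C4 and C3-C7 each drop to a single bond. The changed group therefore sits directly on an atom that gains a bond. Each product is an aldehyde with C4 as its carbonyl carbon. C9 is a methylene link between C4 and C7, C7 is a stereocentre bearing the changed group, and C3 and C8 make up a terminal alkene.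

Every barrier below is an electronic energy at B3LYP-D3(BJ)/def2-SVP; gaps of 1.0 kcal/mol or less are left uncalled; a barrier means, for both members, the height above the reactant at its lowest located minimum; the energies in both media rest on the geometries optimised in the gas phase.

In the gas phase one finds a barrier of 30.2 kcal/mol for the chloro member and of 27.5 kcal/mol for the trimethylsilyl member: the two lie 2.7 kcal/mol apart, and the trimethylsilyl member has the lower barrier.

The chloro member's barrier stands at 29.0 kcal/mol and the trimethylsilyl member's at 26.3 kcal/mol in a conductor-like polarizable continuum model of acetonitrile; between the two lies a gap of 2.7 kcal/mol, the trimethylsilyl member being the lower.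

The change from the gas phase to the conductor-like model of acetonitrile moves the chloro member's barrier by -1.2 kcal/mol and the trimethylsilyl member's by -1.2 kcal/mol: taken as the trimethylsilyl member's barrier less the chloro member's, the gap is -2.7 kcal/mol before the change and after, the same to the tenth.

Across 1,479 counted pairs of 1,517 reactions in this class, the same change of medium moves a barrier by 1.3 kcal/mol in the median and a pair's gap by 0.4 kcal/mol, sizes without sign; eight of ten gaps move by 1.0 kcal/mol or less; counted over the 855 pairs whose gap is called in the gas phase: the same order in the conductor-like model of acetonitrile in 730, the other order in 1, too close to call in 124; this pair is one of those counted.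

If a further pair of this class is in question, the estimate of the gap in the conductor-like model of acetonitrile is the gap in the gas phase, to within 1.0 kcal/mol in eight cases of ten; a single barrier is another matter: its median move, 1.3 kcal/mol, is at least twice the gap's, 0.4 kcal/mol; none of these numbers says how accurate the continuum model is.

For this pair the gap's move is 0.0 kcal/mol: within the 1.0 kcal/mol that covers eight cases of ten; the pair's order holds: the trimethylsilyl member has the lower barrier in the gas phase and in the conductor-like model of acetonitrile.

How often such an estimate holds was counted on some computed cases of the class; for further cases it may hold less often.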